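I start with what is drawn. The reactant is `Nc1cn[nH]c1`, and with labels it reads `c1n[nH][cH:4]c1[NH2:7]`. It is a ring of five atoms, two of them nitrogens that stand next to each other, one of these carrying a hydrogen. C4 is a ring carbon. On one side it is bonded to that ring nitrogen with its hydrogen, on the other side to the ring carbon that carries the amino group. C4 itself carries H4. The nitrogen of the amino group is N7, and it has two hydrogens of its own. N7 and C4 are joined through one carbon between them.

Now the product, `c1n[nH][c-:4]c1[NH3+:7]`. The former H4 sits on N7, which now has three hydrogens and a formal positive charge. C4 has no hydrogen and a formal negative charge. The ring atoms are all still linked as they were. I commit to the bookkeeping. C4-H4 breaks. N7-H4 forms. Nothing else on the drawing changes its partners. The whole step is `c1n[nH][cH:4]c1[NH2:7]>>c1n[nH][c-:4]c1[NH3+:7]`, one hydrogen passing from a ring carbon to the exocyclic nitrogen two atoms along. A neutral molecule as drawn goes to one with two opposite formal charges on atoms that are separated by a single carbon.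

What is open? How high is the saddle point above the reactant minimum? How far above the reactant does the product minimum lie? And what does each other level give on these same optimised structures?

I need a convention for the energies, and it is this: barriers are counted from the minimum at the reactant end of the path; unless something else is named they are given in electronic energy, in the gas phase, at B3LYP-D3(BJ)/def2-SVP. The climb to the saddle point comes out as a 74.0 kcal/mol barrier in electronic energy above the minimum at the reactant end of the path at B3LYP-D3(BJ)/def2-SVP in the gas phase. Across the step I find a reaction energy of 64.1 kcal/mol in electronic energy between the minima at the two ends of the path at B3LYP-D3(BJ)/def2-SVP in the gas phase.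

Next I leave out the dispersion term and keep the basis set. That gives a 74.1 kcal/mol barrier in electronic energy above the minimum at the reactant end of the path at B3LYP/def2-SVP//B3LYP-D3(BJ)/def2-SVP in the gas phase. For the step as a whole it gives a reaction energy of 64.2 kcal/mol in electronic energy between the minima at the two ends of the path at B3LYP/def2-SVP//B3LYP-D3(BJ)/def2-SVP in the gas phase. As for the shift, set against B3LYP-D3(BJ)/def2-SVP, B3LYP/def2-SVP//B3LYP-D3(BJ)/def2-SVP moves the barrier, counted from the minimum at the reactant end of the path, by 0.1 kcal/mol, which counts as about the same, both in electronic energy in the gas phase.

Then a level with another name in both parts. The single points yield a 74.0 kcal/mol barrier in electronic energy above the minimum at the reactant end of the path at M06-2X/def2-TZVP//B3LYP-D3(BJ)/def2-SVP in the gas phase. Between the two ends stands a reaction energy of 61.1 kcal/mol in electronic energy between the minima at the two ends of the path at M06-2X/def2-TZVP//B3LYP-D3(BJ)/def2-SVP in the gas phase. Set against B3LYP-D3(BJ)/def2-SVP, M06-2X/def2-TZVP//B3LYP-D3(BJ)/def2-SVP moves the barrier, counted from the minimum at the reactant end of the path, by 0.0 kcal/mol, which counts as about the same, both in electronic energy in the gas phase.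

One level is left, with that same basis set. Here the calculation has a 73.3 kcal/mol barrier in electronic energy above the minimum at the reactant end of the path at ωB97M-V/def2-TZVP//B3LYP-D3(BJ)/def2-SVP in the gas phase. The two minima are separated by a reaction energy of 60.2 kcal/mol in electronic energy between the minima at the two ends of the path at ωB97M-V/def2-TZVP//B3LYP-D3(BJ)/def2-SVP in the gas phase. Set against B3LYP-D3(BJ)/def2-SVP, ωB97M-V/def2-TZVP//B3LYP-D3(BJ)/def2-SVP moves the barrier, counted from the minimum at the reactant end of the path, by 0.7 kcal/mol, which counts as about the same, both in electronic energy in the gas phase.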